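`Fc1cc(F)cc(/[CH:6]=[CH:2]/[CH2:1][B:5]2OCCO2)c1>>Fc1cc(F)cc([C@@H:6]([CH:2]=[CH2:1])[B:5]2OCCO2)c1`

`Brc1ccc(/[CH:6]=[CH:2]/[CH2:1][B:5]2OCCO2)cc1>>Brc1ccc([C@H:6]([CH:2]=[CH2:1])[B:5]2OCCO2)cc1`

The pair shown is made of two reactions of a single class: each time, from left to right as drawn, a 1,3-borotropic shift of an allylboron compound.

Both reactions share a five-membered ring of one boron, two oxygen and two carbon atoms. On the left-hand side of each member this ring is held through B5 on the methylene carbon C1 of an allyl chain, in which C1 is singly bonded to C2, C2 is doubly bonded to C6, and C6 carries the aryl group. On the right-hand side stands an isomer: C6 carries B5, a vinyl group made of C2 and C1, the aryl group and one hydrogen. The right-hand side has the new bond B5-C6, and B5-C1 is lost. C2-C6 drops to a single bond, and C1-C2 rises to a double bond. The one group that differs is this aryl group: a 3,5-difluorophenyl group in the 3,5-difluorophenyl member, a 4-bromophenyl group in the 4-bromophenyl member. On both sides it sits directly on C6, an atom whose bonds change. Counted from the ring carbon bonded to C6, the two fluorine atoms stand at ring positions three and five, and the bromine atom stands at ring position four.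

The level B3LYP-D3(BJ)/def2-SVP and the gas phase are common to the four reaction energies; one definition serves both members: right-hand side less left-hand side, taken between the reactant and the product, each at its lowest located minimum; lower means further towards the negative; at 1.0 kcal/mol or less apart, two reaction energies are too close to call; the same structures, optimised at B3LYP-D3(BJ)/def2-SVP, are used for both kinds of energy, and the harmonic frequencies come from that level; the conditions behind a free energy are an ideal gas at 1 atm for each molecule, and 298.15 K. In electronic energy the reaction energy of the 3,5-difluorophenyl member is 6.0 kcal/mol and that of the 4-bromophenyl member 6.1 kcal/mol; the two differ by 0.1 kcal/mol: too close to call. The reaction energies in free energy are 7.2 kcal/mol (the 3,5-difluorophenyl member) and 5.7 kcal/mol (the 4-bromophenyl member): a difference of 1.5 kcal/mol, and the 4-bromophenyl member lies lower. The difference, the 4-bromophenyl member's reaction energy less the 3,5-difluorophenyl member's, is itself a reaction energy: that of a formal exchange, the 4-bromophenyl member's reaction run forwards and the 3,5-difluorophenyl member's run backwards. The shifts from electronic energy to free energy are +1.2 kcal/mol (the 3,5-difluorophenyl member) and -0.4 kcal/mol (the 4-bromophenyl member); the difference was +0.1 kcal/mol and becomes -1.5 kcal/mol: a change of 1.6 kcal/mol. For this class the count runs over 88 pairs, which draw on 89 reactions: a pair's difference changes by a median of 1.5 kcal/mol, against 0.7 kcal/mol for a reaction energy alone, both as sizes; in eight pairs out of ten the change is 2.0 kcal/mol or less; for the 69 pairs that can be ranked in electronic energy, the ranking in free energy is the same in 63, reversed in none and too close to call in 6; this pair is one of the pairs counted for the class. In the case of one more pair from this class, take the difference in free energy to be its value in electronic energy: within 2.0 kcal/mol of that value eight times out of ten; in 63 of the 69 ranked pairs the lower member stays the same; single reaction energies are shifted no more than differences in this class: 0.7 kcal/mol against 1.5 kcal/mol in the median; agreement between the two settings is counted; the accuracy of the harmonic treatment is a separate matter. For this pair the rule is off by 1.6 kcal/mol, a miss within the 2.0 kcal/mol that covers eight pairs in ten; the call is too close in electronic energy; in free energy the lower reaction energy belongs to the 4-bromophenyl member.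

How often such an estimate holds was counted on some computed cases of the class; for further cases it may hold less often.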